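I start with what is drawn. One molecule is `Br[C:2]#[N+:1][O-:4]`: a bromine on C2, then C2, N1 and O4 in a row, with a formal positive charge on N1 and a formal negative charge on O4. The other is `CC(=O)/[CH:8]=[CH:3]/N(C)C`: C8 carries the acetyl group, C3 carries the dimethylamino group, and the two groups stand trans across C3-C8. The product is `CC(=O)[C@H:8]1[O:4][N:1]=[C:2](Br)[C@@H:3]1N(C)C`. I read off the changes. C2-C3 forms. O4-C8 forms. C2-N1 drops to a double bond. C3-C8 drops to a single bond. At the saddle point the reacting atoms form a ring of five atoms, and the acetyl carbonyl group is s-cis to the reacting C3-C8 double bond. The geometries of the saddle point and of the minima on both sides come from B3LYP-D3(BJ)/def2-SVP; each of the other levels is a single point on them.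

How high is the barrier, and by how much does the number differ when the level is changed? I need a convention here: energies are given in electronic energy at B3LYP-D3(BJ)/def2-SVP in the gas phase, unless something else is named, and a barrier is counted from the separated molecules.

I take the shifts one at a time. I begin with the level that carries the same functional name: in electronic energy in the gas phase, the change from B3LYP-D3(BJ)/def2-SVP to B3LYP/6-31G(d)//B3LYP-D3(BJ)/def2-SVP raises the barrier, counted from the separated molecules, by 5.6 kcal/mol (this shift includes the effect of dropping the dispersion correction). Next functional name: in electronic energy in the gas phase, the change from B3LYP-D3(BJ)/def2-SVP to PBE0-D3(BJ)/def2-TZVP//B3LYP-D3(BJ)/def2-SVP raises the barrier, counted from the separated molecules, by 3.2 kcal/mol. Then the range-separated names, with the split-valence basis set as the starting one: in electronic energy in the gas phase, the change from B3LYP-D3(BJ)/def2-SVP to ωB97X-D/def2-SVP//B3LYP-D3(BJ)/def2-SVP raises the barrier, counted from the separated molecules, by 5.9 kcal/mol. With the triple-zeta basis set, in electronic energy in the gas phase, the change from B3LYP-D3(BJ)/def2-SVP to ωB97X-D/def2-TZVP//B3LYP-D3(BJ)/def2-SVP raises the barrier, counted from the separated molecules, by 8.5 kcal/mol. One level remains: in electronic energy in the gas phase, the change from B3LYP-D3(BJ)/def2-SVP to ωB97M-V/def2-TZVP//B3LYP-D3(BJ)/def2-SVP raises the barrier, counted from the separated molecules, by 5.7 kcal/mol.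

Now the barriers themselves, same order. The geometry's own level has a barrier in electronic energy above the separated molecules at B3LYP-D3(BJ)/def2-SVP in the gas phase that comes to 9.0 kcal/mol. The single point next to it yields a barrier in electronic energy above the separated molecules at B3LYP/6-31G(d)//B3LYP-D3(BJ)/def2-SVP in the gas phase that comes to 14.5 kcal/mol. I write down a barrier in electronic energy above the separated molecules at PBE0-D3(BJ)/def2-TZVP//B3LYP-D3(BJ)/def2-SVP in the gas phase that comes to 12.2 kcal/mol. Then comes a barrier in electronic energy above the separated molecules at ωB97X-D/def2-SVP//B3LYP-D3(BJ)/def2-SVP in the gas phase that comes to 14.9 kcal/mol. Beside it stands a barrier in electronic energy above the separated molecules at ωB97X-D/def2-TZVP//B3LYP-D3(BJ)/def2-SVP in the gas phase that comes to 17.5 kcal/mol. The closing entry is a barrier in electronic energy above the separated molecules at ωB97M-V/def2-TZVP//B3LYP-D3(BJ)/def2-SVP in the gas phase that comes to 14.7 kcal/mol.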